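`[CH:9]#[N+:4][NH-:1].O=C1C=CC(=O)N1C[CH:6]=[CH2:5]`

The bonds to be made and broken among C9, N4, N1, C5 and C6 are read from the reaction as drawn, `[CH:9]#[N+:4][NH-:1].O=C1C=CC(=O)N1C[CH:6]=[CH2:5]>>O=C1C=CC(=O)N1C[C@H:6]1[NH:1][N:4]=[CH:9][CH2:5]1`. As drawn, from left to right, this step is a 1,3-dipolar cycloaddition of a nitrile imine to an alkene. The left side holds two neutral molecules. In `[CH:9]#[N+:4][NH-:1]`, a chain of three heavy atoms, C9 carries one hydrogen and is triply bonded to N4, which bears a formal positive charge; N1, attached to N4, carries one hydrogen and a formal negative charge. In `[CH2:5]=[CH:6]CN1C(=O)C=CC1=O`, a five-membered imide ring has two carbonyl groups flanking its nitrogen and a carbon-carbon double bond opposite that nitrogen. The ring nitrogen bears a methylene group, which is attached to C6, and C6 is doubly bonded to the terminal C5. The right side holds one molecule, `O=C1C=CC(=O)N1C[C@@H:6]1[CH2:5][CH:9]=[N:4][NH:1]1`. C9-C5 is a new bond and N1-C6 is a new bond, while no bond breaks as drawn. C5-C6 drops to a single bond, and C9-N4, triple on the left, is drawn double on the right. The new five-membered ring runs through C6, N1, N4, C9 and C5, and the formal charges on N4 and N1 are gone. C5 is now a ring methylene carbon, and C6 is a stereocentre, drawn with one configuration, that bears one hydrogen and the methylene group leading to the imide nitrogen. The geometries come from B3LYP-D3(BJ)/def2-SVP and stay the same at both levels; electronic energies in the gas phase are used throughout; a reaction energy is the difference between the separate, relaxed molecules of the two sides. From B3LYP/def2-SVP to B3LYP-D3(BJ)/def2-SVP this step's reaction energy goes from -60.9 kcal/mol to -68.3 kcal/mol, a shift of -7.4 kcal/mol. In this class, with 323 steps counted, the same change of level shifts the reaction energy by -7.1 kcal/mol in the median, by -9.2 kcal/mol to -5.6 kcal/mol in eight of ten; this step, one of those counted, lies inside that span. On a further step of the class, take 7.1 kcal/mol off the value at B3LYP/def2-SVP, and the result estimates that step's reaction energy at B3LYP-D3(BJ)/def2-SVP, usually to within 2.1 kcal/mol, that span's farthest reach from its median; that margin is on the change of level alone. Applied to this step, the rule turns -60.9 kcal/mol into -68.0 kcal/mol (less 7.1 kcal/mol); the calculation at B3LYP-D3(BJ)/def2-SVP has -68.3 kcal/mol, 0.3 kcal/mol away, inside the margin.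

How often such an estimate holds was counted on some computed cases of the class; for further cases it may hold less often.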